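Look at what is drawn: `c1cc(C(NCC[N:7]2[C@@H]3[C@H](CN(CC3)C(=O)OCC)CCC2)=O)ccc1.C[CH2:5][Br:1]>>CCOC(=O)N1CC[C@H]2[C@@H](CCC[N@@+:7]2(CCNC(=O)c2ccccc2)[CH2:5]C)C1.[Br-:1]`. N7 is a ring nitrogen with three carbons on it: two in its ring and one from a two-carbon chain that ends in the amide group. The other ring nitrogen bears an ethoxycarbonyl group, and none of its bonds changes in the drawing. C5 carries Br1, a methyl group and two hydrogens. What must change? N7-C5 forms and C5-Br1 breaks. In the product N7 carries a positive formal charge and Br1 stands alone as bromide.

In kind, the step is a substitution of halide by a tertiary amine.

How high is the barrier of this step, and is that height one number or several? Before you answer, fix the convention: the measure is gas-phase electronic energy, from the isolated molecules, if nothing else is said. OrbMol v2 (a neural network potential) produced the energies and structures.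

So what do you quote for the saddle point? The calculation returns a barrier of 26.3 kcal/mol, in electronic energy, above the separate molecules. The path was followed from a single starting conformer.

What happens when you leave bare electronic energy behind? You need one term for that. Low modes after Grimme means that each vibration's entropy lies between that of a harmonic oscillator and that of a free rotor, the softer the vibration the closer to the rotor, while zero-point energy and enthalpy stay harmonic. Now compare the two kinds of energy. In free energy (298 K, 1 atm, low modes treated after Grimme), the barrier from the separated molecules is 14.8 kcal/mol higher than in electronic energy. The saddle point now carries a barrier of 41.1 kcal/mol, in free energy, above the separate molecules.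

Next, move the zero. With two partners in play, where else can you count from? From the two partners' complex the electronic barrier is 4.2 kcal/mol higher than from the separate molecules. This second count gives the step a barrier of 30.5 kcal/mol, in electronic energy, above the complex of the two partners. And the other kind of energy on this zero? The saddle point carries a barrier of 33.3 kcal/mol, in free energy, above the partners' complex. The potential was trained to match ωB97M-V with def2-TZVPD.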